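`C[C:1]1=[C:2](F)[CH2:4]O[CH2:9]1`

Look at the ring with me. You have five ring atoms, one of them oxygen. C4 and C9 are both bonded to that oxygen, and they carry H4 and H9. Next to them stand C2 with its fluorine and C1 with its methyl group, and a double bond joins C1 and C2. Here is the step: `C[C:1]1=[C:2](F)[CH2:4]O[CH2:9]1>>C[c:1]1[c:2](F)[cH:4]o[cH:9]1.[H][H]`. The step drawn here, read from left to right, is a loss of dihydrogen from a five-membered ring (a 1,4-elimination across the ring). Which bonds must change as drawn? H4-C4 and C9-H9 break, and H4-H9 forms.

What would you expect from these structures alone? The forecaster reasoned that two strong carbon-hydrogen bonds had to break at once, and it expected the barrier to come from that cost. The forecaster thought that the methyl group and the fluorine were too remote to take part directly. The forecaster judged that the ring oxygen should help a little by weakening the adjacent carbon-hydrogen bonds. The forecaster argued that trading two carbon-hydrogen bonds for one hydrogen-hydrogen bond and one extra carbon-carbon pi bond should be costly. It reasoned that the stabilisation of the furan ring should be modest, so the step should end uphill.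

How high is the climb, then? Barriers are counted from the reactant at its lowest located minimum; unless something else is named they are given in electronic energy, in the gas phase, at ωB97M-V/def2-TZVP//B3LYP-D3(BJ)/def2-SVP. On that footing, the step has a barrier in electronic energy above the reactant at its lowest located minimum at ωB97M-V/def2-TZVP//B3LYP-D3(BJ)/def2-SVP in the gas phase that comes to 57.2 kcal/mol. The blind forecast of 52.0 kcal/mol for the barrier in electronic energy above the reactant at its lowest located minimum at ωB97M-V/def2-TZVP//B3LYP-D3(BJ)/def2-SVP in the gas phase lies 5.2 kcal/mol under the calculated value.

What happens as you leave the bare electronic energy? Bring in the zero-point energy and you find a barrier in electronic energy with zero-point energy above the reactant at its lowest located minimum at ωB97M-V/def2-TZVP//B3LYP-D3(BJ)/def2-SVP in the gas phase that comes to 52.5 kcal/mol. Go on to enthalpy, and the saddle point stands at a barrier in enthalpy above the reactant at its lowest located minimum at ωB97M-V/def2-TZVP//B3LYP-D3(BJ)/def2-SVP in the gas phase that comes to 52.1 kcal/mol. Free energy comes next, and there you have a barrier in free energy (harmonic, 1 atm) above the reactant at its lowest located minimum at ωB97M-V/def2-TZVP//B3LYP-D3(BJ)/def2-SVP in the gas phase that comes to 52.8 kcal/mol. Treat the low modes after Grimme and you get a barrier in free energy (low modes after Grimme, 1 atm) above the reactant at its lowest located minimum at ωB97M-V/def2-TZVP//B3LYP-D3(BJ)/def2-SVP in the gas phase that comes to 52.9 kcal/mol.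

What is a standard state? It is the reference, a fixed pressure or a fixed concentration, to which the free energy of each species is referred. Switch to the concentration reference, and the harmonic treatment gives a barrier in free energy (harmonic, 1 M) above the reactant at its lowest located minimum at ωB97M-V/def2-TZVP//B3LYP-D3(BJ)/def2-SVP in the gas phase that comes to 52.8 kcal/mol. With the low modes after Grimme, that reference gives a barrier in free energy (low modes after Grimme, 1 M) above the reactant at its lowest located minimum at ωB97M-V/def2-TZVP//B3LYP-D3(BJ)/def2-SVP in the gas phase that comes to 52.9 kcal/mol.

Now the level of theory: what does a change of method do to one and the same saddle point? Keeping the structures of the saddle point and of the minima on both sides as B3LYP-D3(BJ)/def2-SVP gave them, the barrier in electronic energy above the reactant at its lowest located minimum in the gas phase is 53.9 kcal/mol at B3LYP-D3(BJ)/def2-SVP, 57.3 kcal/mol at B3LYP-D3(BJ)/6-31G(d), 58.8 kcal/mol at M06-2X/6-311+G(d,p), 59.4 kcal/mol at M06-2X/6-31G(d) and 57.2 kcal/mol at ωB97M-V/def2-TZVP. Take the changes one at a time. To begin with, going from B3LYP-D3(BJ)/def2-SVP to B3LYP-D3(BJ)/6-31G(d)//B3LYP-D3(BJ)/def2-SVP, in electronic energy in the gas phase, raises the barrier, counted from the reactant at its lowest located minimum, by 3.4 kcal/mol. Next, going from B3LYP-D3(BJ)/def2-SVP to M06-2X/6-311+G(d,p)//B3LYP-D3(BJ)/def2-SVP, in electronic energy in the gas phase, raises the barrier, counted from the reactant at its lowest located minimum, by 4.9 kcal/mol. Finally, going from B3LYP-D3(BJ)/def2-SVP to M06-2X/6-31G(d)//B3LYP-D3(BJ)/def2-SVP, in electronic energy in the gas phase, raises the barrier, counted from the reactant at its lowest located minimum, by 5.5 kcal/mol.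

Where does the step lead? The step has a 16.0 kcal/mol reaction energy in electronic energy between the minima at the two ends of the path at B3LYP-D3(BJ)/def2-SVP in the gas phase. It also has a 17.9 kcal/mol reaction energy in electronic energy between the minima at the two ends of the path at ωB97M-V/def2-TZVP//B3LYP-D3(BJ)/def2-SVP in the gas phase. It carries an 18.9 kcal/mol reaction energy in electronic energy between the separate, relaxed molecules of the two sides at ωB97M-V/def2-TZVP//B3LYP-D3(BJ)/def2-SVP in the gas phase. The blind forecast of 12.0 kcal/mol for the reaction energy in electronic energy between the separate, relaxed molecules of the two sides at ωB97M-V/def2-TZVP//B3LYP-D3(BJ)/def2-SVP in the gas phase lies 6.9 kcal/mol under the calculated value.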